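I start with what is drawn: `COc1ccccc1[C:7]#[C:5][CH2:9][O:6][CH:1]=[CH2:2]`. C7 is an alkyne carbon and it carries a phenyl ring with a methoxy group in the ortho position. C5 is the other alkyne carbon, joined to the methylene C9. C9 hangs on O6. O6 carries the vinyl group made of C1 and C2.

The target is `COc1ccccc1[C:7]([CH2:2][CH:1]=[O:6])=[C:5]=[CH2:9]`. I go through the bonds. C2-C7 forms. O6-C9 breaks. C1-O6 rises to a double bond, which gives the aldehyde. C9-C5 rises to a double bond. C2-C1 drops to a single bond. C5-C7 drops to a double bond, and the allene is there. The reacting atoms form a ring of six atoms at the transition state.

What would one expect from this alone? The forecaster reasoned that a strong carbonyl bond would pay for the exchange. It thought that the allene would be a less comfortable outcome for the former alkyne, so the gain should stay limited. For the climb, the forecaster reasoned that the linear alkyne would have to bend toward the new bond, which should cost something. It thought that the aryl group on C7 would give a small part of that cost back.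

Now I need energies, and a convention comes with them: barriers are counted from the reactant at its lowest located minimum; unless something else is named they are given in electronic energy, in the gas phase, at ωB97M-V/def2-TZVP//B3LYP-D3(BJ)/def2-SVP.

The calculation finds a barrier in electronic energy above the reactant at its lowest located minimum at ωB97M-V/def2-TZVP//B3LYP-D3(BJ)/def2-SVP in the gas phase that comes to 33.2 kcal/mol. On the height of the climb, the blind forecast of 29.0 kcal/mol for the barrier in electronic energy above the reactant at its lowest located minimum at ωB97M-V/def2-TZVP//B3LYP-D3(BJ)/def2-SVP in the gas phase came out 4.2 kcal/mol too low.

The reaction energy is next, and the computed result is a reaction energy in electronic energy between the separate, relaxed molecules of the two sides at ωB97M-V/def2-TZVP//B3LYP-D3(BJ)/def2-SVP in the gas phase that comes to -20.8 kcal/mol. The blind forecast of -15.0 kcal/mol for the reaction energy in electronic energy between the separate, relaxed molecules of the two sides at ωB97M-V/def2-TZVP//B3LYP-D3(BJ)/def2-SVP in the gas phase came out 5.8 kcal/mol too high.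

I keep the saddle point and change the kind of energy. Zero-point energy is the vibrational energy that a molecule keeps even at absolute zero. With that term, going from electronic energy to electronic energy with zero-point energy at B3LYP-D3(BJ)/def2-SVP in the gas phase lowers the barrier, counted from the reactant at its lowest located minimum, by 2.0 kcal/mol. For the enthalpy, going from electronic energy to enthalpy at B3LYP-D3(BJ)/def2-SVP in the gas phase lowers the barrier, counted from the reactant at its lowest located minimum, by 2.3 kcal/mol. The free energy comes as a barrier in free energy (harmonic, 1 atm) above the reactant at its lowest located minimum at ωB97M-V/def2-TZVP//B3LYP-D3(BJ)/def2-SVP in the gas phase that comes to 33.0 kcal/mol. With the other treatment of the low modes I get a barrier in free energy (low modes after Grimme, 1 atm) above the reactant at its lowest located minimum at ωB97M-V/def2-TZVP//B3LYP-D3(BJ)/def2-SVP in the gas phase that comes to 32.2 kcal/mol. At the other standard state the same treatment yields a barrier in free energy (low modes after Grimme, 1 M) above the reactant at its lowest located minimum at ωB97M-V/def2-TZVP//B3LYP-D3(BJ)/def2-SVP in the gas phase that comes to 32.2 kcal/mol.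

One question is left: from where do I count? Taking the other starting point leaves me with a barrier in electronic energy above the minimum at the reactant end of the path at ωB97M-V/def2-TZVP//B3LYP-D3(BJ)/def2-SVP in the gas phase that comes to 32.4 kcal/mol.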